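`CCO/[CH:9]=[CH:6]/[CH:4]=[CH:8]/CCC[CH:7]=[CH2:3]`

Start with what hangs on the reacting carbons of the open chain. C9 carries an ethoxy group and stands at one end of the diene, with double bonds C6-C9 and C8-C4. C8, at the other end, carries a tether of three methylene groups. That tether runs to C7, which is joined by a double bond to C3, a methylene end. Here is the step as drawn: `CCO/[CH:9]=[CH:6]/[CH:4]=[CH:8]/CCC[CH:7]=[CH2:3]>>CCO[C@@H:9]1[CH2:3][C@@H:7]2CCC[C@@H:8]2[CH:4]=[CH:6]1`.

As drawn, from left to right, this step is an intramolecular Diels-Alder reaction.

Two bonds form, C8-C7 and C9-C3. C4-C6 rises to a double bond, and C8-C4, C6-C9 and C7-C3 each drop to a single bond. The drawn product has a six-membered ring with the ethoxy group on C9, and that ring shares C7 and C8 with a five-membered ring.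

The saddle point and the minima on both sides were optimised at B3LYP-D3(BJ)/def2-SVP in the gas phase, and at the saddle point the ring fusion is cis. Every other level here is a single point on those geometries. How high is the barrier at each level? And what does each change of level do to it, for this one saddle point?

What follows is electronic energy at B3LYP-D3(BJ)/def2-SVP in the gas phase, with each barrier counted from the reactant at its lowest located minimum, wherever nothing else is named.

Start with the two levels whose names open like that of the geometry's own level. In electronic energy in the gas phase, the change from B3LYP-D3(BJ)/def2-SVP to B3LYP/6-31G(d)//B3LYP-D3(BJ)/def2-SVP raises the barrier, counted from the reactant at its lowest located minimum, by 7.3 kcal/mol. Then, in electronic energy in the gas phase, the change from B3LYP-D3(BJ)/def2-SVP to B3LYP-D3(BJ)/def2-TZVP//B3LYP-D3(BJ)/def2-SVP raises the barrier, counted from the reactant at its lowest located minimum, by 3.1 kcal/mol.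

Next come two levels that share another name at the front. In electronic energy in the gas phase, the change from B3LYP-D3(BJ)/def2-SVP to M06-2X/6-311+G(d,p)//B3LYP-D3(BJ)/def2-SVP raises the barrier, counted from the reactant at its lowest located minimum, by 3.1 kcal/mol. Then, in electronic energy in the gas phase, the change from B3LYP-D3(BJ)/def2-SVP to M06-2X/def2-TZVP//B3LYP-D3(BJ)/def2-SVP raises the barrier, counted from the reactant at its lowest located minimum, by 4.5 kcal/mol.

One level remains. In electronic energy in the gas phase, the change from B3LYP-D3(BJ)/def2-SVP to ωB97X-D/6-311+G(d,p)//B3LYP-D3(BJ)/def2-SVP raises the barrier, counted from the reactant at its lowest located minimum, by 5.3 kcal/mol.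

Now the barriers themselves, level by level, with the geometry's own level at the head. With the saddle point and the minima on both sides kept as optimised at B3LYP-D3(BJ)/def2-SVP, the barrier in electronic energy above the reactant at its lowest located minimum in the gas phase comes to 24.9 kcal/mol at B3LYP-D3(BJ)/def2-SVP, 32.2 kcal/mol at B3LYP/6-31G(d), 28.0 kcal/mol at B3LYP-D3(BJ)/def2-TZVP, 28.0 kcal/mol at M06-2X/6-311+G(d,p), 29.4 kcal/mol at M06-2X/def2-TZVP and 30.2 kcal/mol at ωB97X-D/6-311+G(d,p).

What about the closed rings against the open chain? The geometry's own level brings a reaction energy that comes to -28.4 kcal/mol in electronic energy between the reactant and the product, each at its lowest located minimum at B3LYP-D3(BJ)/def2-SVP in the gas phase. Next in line stand a reaction energy that comes to -24.0 kcal/mol in electronic energy between the reactant and the product, each at its lowest located minimum at B3LYP/6-31G(d)//B3LYP-D3(BJ)/def2-SVP in the gas phase and a reaction energy that comes to -23.3 kcal/mol in electronic energy between the reactant and the product, each at its lowest located minimum at B3LYP-D3(BJ)/def2-TZVP//B3LYP-D3(BJ)/def2-SVP in the gas phase. Then come a reaction energy that comes to -31.6 kcal/mol in electronic energy between the reactant and the product, each at its lowest located minimum at M06-2X/6-311+G(d,p)//B3LYP-D3(BJ)/def2-SVP in the gas phase and a reaction energy that comes to -29.5 kcal/mol in electronic energy between the reactant and the product, each at its lowest located minimum at M06-2X/def2-TZVP//B3LYP-D3(BJ)/def2-SVP in the gas phase. The remaining level brings a reaction energy that comes to -33.4 kcal/mol in electronic energy between the reactant and the product, each at its lowest located minimum at ωB97X-D/6-311+G(d,p)//B3LYP-D3(BJ)/def2-SVP in the gas phase.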